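What can be trusted before any energy exists? The drawing: `CO[C:1](/[CH:4]=[CH:9]\[CH:10]=[CH:11]/[CH3:5])=[CH:7]\OC`. C5 is a methyl carbon at one end of the chain, and H5 is one of its hydrogens. C5 is bonded to C11, and C11 is doubled to C10. C10 is joined to C9, and C9 is doubled to C4. C4 is bonded to C1. C1 carries a methoxy group and a double bond to C7, and C7 carries the other methoxy group. The two oxygens therefore stand at the other end of the chain from the methyl group, while C4 sits next to C1 and bears only a hydrogen of its own.

Which bonds must change? H5 has to leave C5, but where does it land? Two destinations are on the table. The one-seven hydrogen shift to EZ-triene runs as `CO[C:1](/[CH:4]=[CH:9]\[CH:10]=[CH:11]/[CH3:5])=[CH:7]\OC>>CO/[C:1](=[CH:4]/[CH:9]=[CH:10]\[CH:11]=[CH2:5])[CH2:7]OC`. Here H5-C7 forms and H5-C5 breaks. C5-C11, C10-C9 and C4-C1 each rise to a double bond, while C11-C10, C9-C4 and C1-C7 each drop to a single bond. The one-five hydrogen shift to ZZ-triene runs as `CO/C=C(OC)/[CH:4]=[CH:9]\[CH:10]=[CH:11]/[CH3:5]>>CO/C=C(\OC)[CH2:4]/[CH:9]=[CH:10]\[CH:11]=[CH2:5]`. Here H5-C4 forms and H5-C5 breaks. C5-C11 and C10-C9 each rise to a double bond, C11-C10 and C9-C4 each drop to a single bond, and the double bond between C1 and C7 stays as drawn. The start and the departing hydrogen are shared; the landing carbons are C7 and C4.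

What could be said with only these drawings in hand? The forecaster thought that the two methoxy groups would enrich C7 in electron density. The forecaster reasoned that C7 would then be well suited to receive a hydrogen with some protonic character. C4 was thought to be a diene carbon with no special activation toward taking up a hydrogen. The forecaster pictured a helically twisted passage of H5 to C7 that would be easy to reach. The forecaster argued that the one-seven product would keep a conjugated triene and that this would pull its transition state down. The forecaster reasoned that the one-five product would cut the conjugation between the new diene and the dimethoxy alkene. The forecaster expected that the one-seven hydrogen shift would have the lower barrier. The forecaster judged that the gap between the paths would be clear.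

Energies are given in electronic energy at ωB97M-V/def2-TZVP//B3LYP-D3(BJ)/def2-SVP in the gas phase, unless something else is named, and a barrier is counted from the reactant at its lowest located minimum. On the direction of the gap, the blind forecast that the one-seven hydrogen shift to EZ-triene path would have the lower barrier holds: the barrier in electronic energy above the reactant at its lowest located minimum at ωB97M-V/def2-TZVP//B3LYP-D3(BJ)/def2-SVP in the gas phase on the one-seven hydrogen shift to EZ-triene path, 29.6 kcal/mol, is lower than that on the one-five hydrogen shift to ZZ-triene path, 40.0 kcal/mol. The blind forecast of 6.0 kcal/mol for the gap by which the one-seven hydrogen shift to EZ-triene path would lie below the other, both barriers taken in electronic energy above the reactant at its lowest located minimum at ωB97M-V/def2-TZVP//B3LYP-D3(BJ)/def2-SVP in the gas phase, came out 4.4 kcal/mol too small.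

How wide is that gap, stated on its own? The barrier in electronic energy above the reactant at its lowest located minimum at ωB97M-V/def2-TZVP//B3LYP-D3(BJ)/def2-SVP in the gas phase of the one-five hydrogen shift to ZZ-triene path lies 10.4 kcal/mol above that of the one-seven hydrogen shift to EZ-triene path. The one-seven hydrogen shift to EZ-triene path is favoured over the one-five hydrogen shift to ZZ-triene path, of the paths computed. A sceptic asks next about the other side of each barrier: what of the two products? The reaction energy in electronic energy between the separate, relaxed molecules of the two sides at ωB97M-V/def2-TZVP//B3LYP-D3(BJ)/def2-SVP in the gas phase on the one-seven hydrogen shift to EZ-triene path, -1.9 kcal/mol, is lower than that on the one-five hydrogen shift to ZZ-triene path, 2.8 kcal/mol. And the barriers from the calculation that supplied the geometries? The barrier in electronic energy above the reactant at its lowest located minimum at B3LYP-D3(BJ)/def2-SVP in the gas phase on the one-five hydrogen shift to ZZ-triene path, 39.6 kcal/mol, is higher than that on the one-seven hydrogen shift to EZ-triene path, 24.3 kcal/mol.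

Energies alone leave the saddle points unseen. What has to be known there is where H5 stands between its two carbons. For any talk of progress, by bond order is meant the Wiberg bond order in the IAO basis, at B3LYP-D3(BJ)/def2-SVP. On the one-seven side, H5-C7 at the transition state of the one-seven hydrogen shift to EZ-triene path, 1.39 Å, and H5-C5, 1.37 Å, are about the same. Does H5 sit nearer one carbon on the other path? H5-C4 at the transition state of the one-five hydrogen shift to ZZ-triene path, 1.45 Å, and H5-C5, 1.44 Å, are about the same. H5-C5 and H5-C4 are about equally far along at the transition state of the one-five hydrogen shift to ZZ-triene path. And how far along is each path as a whole? The transition state is central in both paths. The two paths are about the same in the mean share of their change in bond order that the two forming and breaking bonds have made and the synchronicity, all at the transition state.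

Where, then, can the two saddle points be told apart? Both paths break H5-C5. That one distance can be compared across the pair. H5-C5 at the transition state of the one-seven hydrogen shift to EZ-triene path, 1.37 Å, is shorter than that bond at the transition state of the one-five hydrogen shift to ZZ-triene path, 1.44 Å. Does the barrier go along with this distance?

In this pair the lower barrier in electronic energy above the reactant at its lowest located minimum at ωB97M-V/def2-TZVP//B3LYP-D3(BJ)/def2-SVP in the gas phase goes with the shorter H5-C5 distance at the transition state.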